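`C[C:7](C)=[CH2:4].O[N:6]=[N+:3]=[CH-:5]`

I start with the ring. Five atoms carry every change: C7, C4, N6, N3, C5. They close into a ring of five reacting atoms at the saddle point.

Now the partners. One is `C[C:7](C)=[CH2:4]`. Here C7 bears two methyl groups and C4 is the methylene end. The other is `O[N:6]=[N+:3]=[CH-:5]`. It is a chain of three atoms, C5, N3, N6, with a hydroxyl group on N6. As drawn, C5 has the negative formal charge and N3 the positive one.

I pair the ends. C7-C5 forms. C4-N6 forms. That gives two new bonds. C7-C4 drops to a single bond. N6-N3 drops to a single bond. The product is `C[C:7]1(C)[CH:5]=[N:3][N:6](O)[CH2:4]1`, with N3 and C5 joined by a double bond as drawn. The whole step is `C[C:7](C)=[CH2:4].O[N:6]=[N+:3]=[CH-:5]>>C[C:7]1(C)[CH:5]=[N:3][N:6](O)[CH2:4]1`.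

The saddle point and the minima on both sides were optimised at B3LYP-D3(BJ)/def2-SVP. Every other level is a single point on those geometries.

What do I still want to know? How high is the barrier at the level of the geometries? What do the other three levels give? How much does the number move with each change of level?

The convention comes before any energy: barriers are counted from the separated molecules; unless something else is named they are given in electronic energy, in the gas phase, at B3LYP-D3(BJ)/def2-SVP.

At the geometries' own level I find a barrier of 6.3 kcal/mol in electronic energy above the separated molecules at B3LYP-D3(BJ)/def2-SVP in the gas phase. I go on name by name. The next level yields a barrier of 12.3 kcal/mol in electronic energy above the separated molecules at B3LYP/def2-SVP//B3LYP-D3(BJ)/def2-SVP in the gas phase. Then comes a barrier of 11.5 kcal/mol in electronic energy above the separated molecules at M06-2X/def2-TZVP//B3LYP-D3(BJ)/def2-SVP in the gas phase. The fourth level has a barrier of 10.5 kcal/mol in electronic energy above the separated molecules at ωB97M-V/def2-TZVP//B3LYP-D3(BJ)/def2-SVP in the gas phase.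

Now the shifts, in the same order of levels. In electronic energy in the gas phase, the change from B3LYP-D3(BJ)/def2-SVP to B3LYP/def2-SVP//B3LYP-D3(BJ)/def2-SVP raises the barrier, counted from the separated molecules, by 6.1 kcal/mol. In electronic energy in the gas phase, the change from B3LYP-D3(BJ)/def2-SVP to M06-2X/def2-TZVP//B3LYP-D3(BJ)/def2-SVP raises the barrier, counted from the separated molecules, by 5.2 kcal/mol. In electronic energy in the gas phase, the change from B3LYP-D3(BJ)/def2-SVP to ωB97M-V/def2-TZVP//B3LYP-D3(BJ)/def2-SVP raises the barrier, counted from the separated molecules, by 4.2 kcal/mol.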